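What does putting a cyanomethyl group in place of a trifluoromethyl group do to the barrier and the transition state when dichloroketene adds across a terminal alkyne?

The trifluoromethyl member is the reaction `O=[C:9]=[C:7](Cl)Cl.CC(C)(C(F)(F)F)[C:4]#[CH:1]>>CC(C)(C(F)(F)F)[C:4]1=[CH:1][C:9](=O)[C:7]1(Cl)Cl`, and the cyanomethyl member is `O=[C:9]=[C:7](Cl)Cl.CC(C)(CC#N)[C:4]#[CH:1]>>CC(C)(CC#N)[C:4]1=[CH:1][C:9](=O)[C:7]1(Cl)Cl`. In both, C9 is the ketene carbon that bears the oxygen, C7 is the ketene carbon that bears the two chlorines, C1 is the alkyne carbon with the hydrogen, and C4 is the alkyne carbon bonded to the quaternary carbon. Two bonds form, C7-C4 and C9-C1, while C7-C9 drops to a single bond and C1-C4 drops from a triple to a double bond. Each product holds a four-membered ring carrying a ketone. The varied group stands on neither ketene carbon and on neither alkyne carbon. It hangs on the quaternary carbon, beside two methyl groups, and that carbon is the neighbour of C4.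

Three questions stand open. Does a change at that distance reach the barrier? Does it reach C7-C4, the new bond at the carbon beside the quaternary centre, and C9-C1, the new bond at the terminal carbon? Does it touch the energy of the finished ring?

The barrier is the place to begin. The setting, unless another is named: electronic energy, ωB97M-V/def2-TZVP//B3LYP-D3(BJ)/def2-SVP, the gas phase, with a barrier measured from the separated molecules. Going from the trifluoromethyl member to the cyanomethyl member lowers the barrier in electronic energy above the separated molecules at ωB97M-V/def2-TZVP//B3LYP-D3(BJ)/def2-SVP in the gas phase by 2.4 kcal/mol, from 16.7 kcal/mol to 14.3 kcal/mol.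

Next come the two transition states, each read bond by bond. Bond orders are Wiberg bond orders in the IAO basis, at B3LYP-D3(BJ)/def2-SVP. Start at C4, the reacting atom beside the quaternary carbon, and then go on to C1 at the terminal end. C7-C4 at the transition state of the trifluoromethyl member, 2.87 Å, is longer than C9-C1, 1.78 Å. C7-C4 at the transition state of the cyanomethyl member, 2.85 Å, is longer than C9-C1, 1.80 Å. How far has each new bond come within its own member? C9-C1 is further along than C7-C4 at the transition state of the trifluoromethyl member, and at the transition state of the cyanomethyl member, C9-C1 is further along than C7-C4. Placed side by side, the two members are about the same in the C7-C4 distance, the C9-C1 distance, the share of its change in bond order that C7-C4 has made and the share of its change in bond order that C9-C1 has made, all at the transition state. On the path from the separated molecules to the ring, the transition state is early in both members.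

Where does each step end? The reaction energy in electronic energy between the separate, relaxed molecules of the two sides at ωB97M-V/def2-TZVP//B3LYP-D3(BJ)/def2-SVP in the gas phase for the trifluoromethyl member, -56.5 kcal/mol, and that for the cyanomethyl member, -56.2 kcal/mol, are about the same. A second pair of barriers closes the answer: the barrier in electronic energy above the separated molecules at B3LYP-D3(BJ)/def2-SVP in the gas phase for the cyanomethyl member, 8.0 kcal/mol, is lower than that for the trifluoromethyl member, 9.7 kcal/mol.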